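In `CC(=O)/[CH:7]=[S+:9]/[O-:2].COC(=O)[C:6]#[C:1]C(F)(F)F>>COC(=O)[C:6]1=[C:1](C(F)(F)F)[O:2][S:9][C@H:7]1C(C)=O`, an acetyl group sits on C7, the carbon doubly bonded to S9, and S9, with its formal positive charge, carries O2, with its formal negative charge; across the alkyne, an ester group sits on C6 and a trifluoromethyl group on C1. The step drawn here, read from left to right, is a 1,3-dipolar cycloaddition of a sulfine (a thiocarbonyl oxide) to an alkyne. This sulfine has two forms, and this step starts from the one with the larger group on carbon across from the oxygen; its barrier and reaction energy count from that form alone. Of the two molecules, partner A is `CC(=O)/[CH:7]=[S+:9]/[O-:2]`, which bears O2, C7 and S9, and partner B is `COC(=O)[C:6]#[C:1]C(F)(F)F`, which bears C1 and C6.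

The drawing asks for two new bonds, C7-C6 and O2-C1. The ester group and the trifluoromethyl group thus stand on the very carbons that take these bonds, and the acetyl group stays on C7, which becomes a ring carbon. C7-S9 drops to a single bond, and C6-C1, drawn triple, is drawn double in `COC(=O)[C:6]1=[C:1](C(F)(F)F)[O:2][S:9][C@H:7]1C(C)=O`, where C7, S9, O2, C1 and C6 make up a ring of five atoms.

Three questions stand open. How far has each new bond come at the saddle point? Which partner gives electrons to the other? And what does it cost to get there?

The optimised saddle point, with a single imaginary frequency of 390i cm-1, has 2.42 Å for C7-C6 and 1.90 Å for O2-C1 at the transition state. For comparison, the path closes with C7-C6 measuring 1.51 Å at the product end of the path and O2-C1 measuring 1.34 Å. By bond order is meant the Wiberg bond order in the IAO basis, by charge the IAO charge, at B3LYP-D3(BJ)/def2-SVP. Read this way, the saddle point has C7-C6 with a bond order of 0.24 at the transition state and O2-C1 with a bond order of 0.41. C7-C6 has made 24% of its change in bond order, and O2-C1 has made 36% of its change in bond order. Where, then, does this point lie between the two ends of the path? The two forming bonds have made 30% of their change in bond order on average, and the transition state is early.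

The traffic of electrons between the two molecules comes next. At the saddle point, partner A has given up 0.08 e of charge at the transition state, and partner B has taken up 0.08 e of charge at the transition state.

That leaves the cost. Unless the sentence names something else, read every energy as free energy (harmonic, 1 M) at ωB97M-V/def2-TZVP on geometries from B3LYP-D3(BJ)/def2-SVP in the gas phase and every barrier as measured from the separated molecules. The calculation gives a barrier of 28.9 kcal/mol at ωB97M-V/def2-TZVP//B3LYP-D3(BJ)/def2-SVP in the gas phase, in free energy (harmonic, 1 M), above the separated molecules. What does it take to bend each partner into shape, and what does their contact return? The 9.5 kcal/mol of electronic energy to distort partner A, the 10.8 kcal/mol of electronic energy to distort partner B and the electronic interaction energy of -15.7 kcal/mol between them add up to the barrier of 4.6 kcal/mol in electronic energy above the separated molecules at B3LYP-D3(BJ)/def2-SVP in the gas phase. Where does the step end? Its close comes at a reaction energy of -42.2 kcal/mol at ωB97M-V/def2-TZVP//B3LYP-D3(BJ)/def2-SVP in the gas phase, in free energy (harmonic, 1 M), between the separate, relaxed molecules of the two sides.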